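`c1ccc([N+:9](=[CH2:3])[O-:6])cc1.C1C[CH:7]=[CH:1]1`

What happens, bond by bond, when these two molecules meet, and how high is the barrier on the way?

Let us take it patiently, from the structures. Two bonds have to be made, C3-C1 and O6-C7, in the reaction as drawn: `c1ccc([N+:9](=[CH2:3])[O-:6])cc1.C1C[CH:7]=[CH:1]1>>c1ccc([N:9]2[CH2:3][C@H:1]3CC[C@H:7]3[O:6]2)cc1`. None has to be broken outright: C3-N9 drops to a single bond, and C1-C7 drops to a single bond too. N9-O6 is drawn single on both sides.

The step drawn here, read from left to right, is a 1,3-dipolar cycloaddition of a nitrone to an alkene.

Read the left side of the drawing. N9 carries the phenyl ring, is double-bonded to the methylene carbon C3 and single-bonded to O6. N9 holds the positive formal charge and O6 the negative one. C1 and C7 are the two alkene carbons, each with one hydrogen, and they stand in a four-membered ring with two further methylene groups. Now read the right side. C3 is joined to C1 and O6 to C7, so N9, C3, C1, C7 and O6 make up a five-membered ring. That ring shares C1-C7 with the four-membered ring, N9 keeps its phenyl ring, and the formal charges are gone. The path followed here is endo: the rest of the ring that holds C1 and C7 points to the side of N9, the dipole's middle atom.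

To follow the path we need two conventions. Energies are given in electronic energy at B3LYP-D3(BJ)/def2-SVP in the gas phase and a barrier is counted from the complex of the two partners, unless something else is named. The bond orders are of Wiberg's kind, in the IAO basis and the charges are IAO charges. Along the path the bonds change in one stage.

Now, where on the path does the transition state lie? The transition state lies at 40% of the stretch of the path in which the bonds change. The atoms to look at there are C3 and C1, then O6 and C7. 40% into the stretch of the path in which the bonds change, the electronic energy at B3LYP-D3(BJ)/def2-SVP in the gas phase stands at 8.9 kcal/mol above the complex of the two partners; C3-C1 is 2.19 Å long (bond order 0.36), O6-C7 is 2.25 Å long (0.27).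

How high does the transition state stand? The calculation gives a barrier that comes to 8.9 kcal/mol above the complex of the two partners, in electronic energy at B3LYP-D3(BJ)/def2-SVP in the gas phase. Beside it stands a barrier that comes to 13.7 kcal/mol above the complex of the two partners, in electronic energy at ωB97M-V/def2-TZVP//B3LYP-D3(BJ)/def2-SVP in the gas phase.

How far have the bond changes come at that transition state? Judged by how far the bond changes have come at the transition state, 32% on average (under 40% early, over 60% late), the transition state is early; the per cent of the stretch says where it lies on the way, which is another measure.

Now turn to C3-C1 and O6-C7 once more, and to the energy beside them. 99% into the stretch of the path in which the bonds change, the electronic energy at B3LYP-D3(BJ)/def2-SVP in the gas phase stands at 32.7 kcal/mol below the complex of the two partners; C3-C1 is 1.56 Å long (bond order 0.97), O6-C7 is 1.60 Å long (0.86). The point at 99% of that stretch is not the path's end: its energy stands 7.0 kcal/mol above the minimum at the product end of the path. The step carries a reaction energy of -39.7 kcal/mol between the minima at the two ends of the path, in electronic energy at B3LYP-D3(BJ)/def2-SVP in the gas phase.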